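Question: what barrier and what transition state belong to the step `C[C:1](=O)[C:8](C)(N)[CH:2]=[CH2:7]>>C[C:1](=O)[CH2:7]/[CH:2]=[C:8](\C)N`?

On seeing these structures, the forecaster reasoned that the acetyl group would migrate along the vinyl unit. As drawn, C1 is the carbonyl carbon of that acetyl group and is bonded to C8, which also bears a methyl group, the amino group and the vinyl unit with C7 at its end. In the step C8-C1 breaks, C1-C7 forms, C2-C7 drops to a single bond and C8-C2 rises to a double bond. The amino group and the methyl group stay on C8, while the acetyl group ends on C7, now a methylene carbon.

The forecaster expected the migrating acyl fragment to carry negative character through its carbonyl. The three-carbon frame left behind should then be an allylic cation. The forecaster reasoned that the amino nitrogen on C8 would stabilize that cation strongly by donating its lone pair, and that the methyl on C8 would add further help. The forecaster judged that a concerted shift of a carbon group would normally be very costly. It reasoned that this assistance would bring the barrier well below that of an unassisted acyl shift. The forecaster pictured a polarized transition state with two long partial bonds of similar length. It argued that a migration between the two ends of an allyl unit would keep C8-C1 and C1-C7 near equal. The forecaster concluded that both bonds would be strongly stretched and that the transition state would be central.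

Now to the computed path. Energies are given in electronic energy at M06-2X/def2-TZVP//B3LYP-D3(BJ)/def2-SVP in the gas phase, unless something else is named, and a barrier is counted from the minimum at the reactant end of the path. The height of the step comes next. The calculation gives a 61.1 kcal/mol barrier in electronic energy above the minimum at the reactant end of the path at M06-2X/def2-TZVP//B3LYP-D3(BJ)/def2-SVP in the gas phase. The blind forecast of 30.0 kcal/mol for the barrier in electronic energy above the minimum at the reactant end of the path at M06-2X/def2-TZVP//B3LYP-D3(BJ)/def2-SVP in the gas phase lies 31.1 kcal/mol under the calculated value. For the overall balance of the step, the path has a reaction energy of -8.1 kcal/mol in electronic energy between the minima at the two ends of the path at M06-2X/def2-TZVP//B3LYP-D3(BJ)/def2-SVP in the gas phase.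

Then the geometry, beginning with the breaking bond. It starts as C8-C1 measuring 1.56 Å at the reactant end of the path. The saddle point shows C8-C1 measuring 2.13 Å at the transition state. On this breaking bond, the forecast of 2.25 Å for C8-C1 is 0.12 Å longer than the calculated value and counts as a hit. The forming bond ends as C1-C7 measuring 1.53 Å at the product end of the path. In the optimised saddle structure one finds C1-C7 measuring 2.17 Å at the transition state. The forecast of 2.30 Å for C1-C7 is 0.13 Å longer than the calculated value and counts as a hit. Set side by side, C8-C1 at the transition state, 2.13 Å, is shorter than C1-C7, 2.17 Å.

The motion across the barrier comes next. The saddle point has a single imaginary frequency of 672i cm-1, and the path has a single stage. C1-C7 makes up 55% of the stretching of the two forming and breaking bonds in the imaginary mode, and C8-C1 makes up 45% of the stretching of the two forming and breaking bonds in the imaginary mode.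

How far have the bonds come? Here the bond orders are of Wiberg's kind, in the IAO basis and the charges are IAO charges, at B3LYP-D3(BJ)/def2-SVP. The two bonds in question carry C8-C1 with a bond order of 0.32 at the transition state and C1-C7 with a bond order of 0.35. The allyl frame carries C8-C2 with a bond order of 1.23 and C2-C7 with a bond order of 1.30. C8-C1 has covered 65% of the way to its product bond order, and C1-C7 has covered 35% of the way to its product bond order. Along the path C8-C1 changes before C1-C7. The two forming and breaking bonds have made 50% of their change in bond order on average at the transition state. On the look of the transition state as a whole, the blind forecast that the transition state would be central holds: the saddle point is central.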